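`C[C:7](=[O:6])[N:5](c1cccc(F)c1)[SiH3:1]`

One position varies in this series, the group on N5, and four groups are tried there: 3-fluorophenyl, 3-pyridyl, 1,3-dioxolan-2-yl and 4-cyanophenyl. The 3-fluorophenyl member is drawn as `C[C:7](=[O:6])[N:5](c1cccc(F)c1)[SiH3:1]>>C/[C:7]([O:6][SiH3:1])=[N:5]\c1cccc(F)c1`. The 3-pyridyl member starts from `CC(=O)N([SiH3])c1cccnc1`, the 1,3-dioxolan-2-yl member from `CC(=O)N([SiH3])C1OCCO1` and the 4-cyanophenyl member from `CC(=O)N([SiH3])c1ccc(C#N)cc1`.

What do the four share? Each carries Si1 on N5, and N5 is bonded to the carbonyl carbon C7, which also holds O6 and a methyl group. In the drawn reaction Si1 moves from N5 to O6: Si1-O6 forms and Si1-N5 breaks in the same step. N5-C7 rises to a double bond, and C7-O6 drops to a single bond.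

What differs, and where does it stand? In every member the varied group is bound directly to N5, the atom that gives up Si1. Three of the groups are six-membered rings with alternating double bonds, each attached through a ring carbon. In the 3-fluorophenyl group the fluorine stands two ring bonds from the attachment carbon, and in the 3-pyridyl group the ring nitrogen occupies that same place. In the 4-cyanophenyl group the cyano group stands opposite the attachment carbon, three ring bonds away. The 1,3-dioxolan-2-yl group forms a class of its own: a saturated five-membered ring whose attachment carbon bears both ring oxygens.

How high is the barrier to this shift, and how far apart do the members stand? What follows is electronic energy at ωB97M-V/def2-TZVP on geometries from B3LYP-D3(BJ)/def2-SVP in the gas phase wherever nothing else is named, with each barrier counted from the reactant at its lowest located minimum. For the shift of Si1, in rising order of the barrier in electronic energy above the reactant at its lowest located minimum at ωB97M-V/def2-TZVP//B3LYP-D3(BJ)/def2-SVP in the gas phase: the 4-cyanophenyl member, 10.2 kcal/mol, and the 3-fluorophenyl member, 10.6 kcal/mol, and the 3-pyridyl member, 10.6 kcal/mol, about the same; the 1,3-dioxolan-2-yl member, 12.1 kcal/mol. The span across the four is a range of 1.9 kcal/mol between the lowest and the highest value of the barrier in electronic energy above the reactant at its lowest located minimum at ωB97M-V/def2-TZVP//B3LYP-D3(BJ)/def2-SVP in the gas phase in the series. Beside it stands a range of 3.2 kcal/mol between the lowest and the highest value of the barrier in electronic energy above the reactant at its lowest located minimum at B3LYP-D3(BJ)/def2-SVP in the gas phase in the series.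

Now the reaction energies: does this quantity change from member to member along with the barrier? Starting with the fluorinated ring, the calculation has a reaction energy of 0.8 kcal/mol in electronic energy between the separate, relaxed molecules of the two sides at ωB97M-V/def2-TZVP//B3LYP-D3(BJ)/def2-SVP in the gas phase for the 3-fluorophenyl member. Next comes a reaction energy of 0.9 kcal/mol in electronic energy between the separate, relaxed molecules of the two sides at ωB97M-V/def2-TZVP//B3LYP-D3(BJ)/def2-SVP in the gas phase for the 3-pyridyl member. The saturated ring brings a reaction energy of 3.0 kcal/mol in electronic energy between the separate, relaxed molecules of the two sides at ωB97M-V/def2-TZVP//B3LYP-D3(BJ)/def2-SVP in the gas phase for the 1,3-dioxolan-2-yl member. The ring with the cyano group comes out with a reaction energy of -0.2 kcal/mol in electronic energy between the separate, relaxed molecules of the two sides at ωB97M-V/def2-TZVP//B3LYP-D3(BJ)/def2-SVP in the gas phase for the 4-cyanophenyl member.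

Which charges at the transition state belong beside these energies? The atom to ask about is N5, the one that carries the varied group. Charges are IAO charges and bond orders are Wiberg bond orders in the IAO basis, at B3LYP-D3(BJ)/def2-SVP. In rising order of the charge on N5 at the transition state: the 1,3-dioxolan-2-yl member, -0.41 e; the 3-fluorophenyl member, -0.34 e, and the 3-pyridyl member, -0.34 e, and the 4-cyanophenyl member, -0.34 e, about the same. On the two atoms of the new bond, the saturated ring has a charge of 0.77 e on Si1 at the transition state of the 1,3-dioxolan-2-yl member and a charge of -0.51 e on O6. The ring with the cyano group has a charge of 0.78 e on Si1 at the transition state of the 4-cyanophenyl member and a charge of -0.51 e on O6.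

How far have the two bonds to Si1 moved at the transition state? Distances come first. The optimised structure of the saturated ring has Si1-O6 at 1.94 Å and Si1-N5 at 2.03 Å at the transition state of the 1,3-dioxolan-2-yl member. That of the ring with the cyano group has Si1-O6 at 1.94 Å and Si1-N5 at 2.04 Å at the transition state of the 4-cyanophenyl member. Bond orders come next. For the saturated ring, Si1-O6 has covered 58% of the way to its product bond order at the transition state of the 1,3-dioxolan-2-yl member, and Si1-N5 has covered 45% of the way to its product bond order. For the fluorinated ring, Si1-O6 has covered 58% of the way to its product bond order at the transition state of the 3-fluorophenyl member, and Si1-N5 has covered 46% of the way to its product bond order. Placed on the path between reactant and product, the transition state is central in all four members.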